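Start with the groups at the reacting atoms in this reaction: `[CH:4]#[N+:3][NH-:7].COC(=O)O[CH:9]=[CH2:2]>>COC(=O)O[C@@H:9]1[CH:4]=[N:3][NH:7][CH2:2]1`. The step drawn here, read from left to right, is a 1,3-dipolar cycloaddition of a nitrile imine to an alkene. What sits on the two ends of the nitrile imine? C4 is a terminal carbon with one hydrogen and a triple bond to N3, and N3 bears a positive formal charge. N7, bonded to N3, carries one hydrogen and a negative formal charge. And what do you find on the alkene? C9 has one hydrogen and the oxygen of the methyl carbonate group, while C2 is a bare methylene end. Which bonds must change? C4-C9 forms, linking the terminal carbon of the nitrile imine to the oxygen-bearing alkene carbon, and N7-C2 forms at the methylene end. C9-C2 drops to a single bond, and C4-N3 is drawn double in the product. What do you get? A five-membered ring of C9, C4, N3, N7 and C2, free of formal charges, with C9 drawn as a stereocentre. The structures are the gas-phase ones throughout, and a solvent model is laid on them in single-point calculations; the level is B3LYP-D3(BJ)/def2-SVP throughout, and the kind of energy is electronic; every barrier is taken from the separated molecules. From the gas phase to a conductor-like polarizable continuum model of acetonitrile this step's barrier goes from 6.2 kcal/mol to 9.4 kcal/mol, a shift of +3.2 kcal/mol with the change of medium. Looking at all 217 counted steps of this class, the barrier shifts by a median of +2.2 kcal/mol, in eight of ten steps by +1.4 kcal/mol to +3.0 kcal/mol; this step, itself counted, lies above that span. Turning to a further step of this class, the barrier in the gas phase plus 2.2 kcal/mol serves as the estimate of the one in the conductor-like model of acetonitrile, in most cases within 0.8 kcal/mol (so far does the span reach from its median); the margin tells how well the one medium's barrier can stand in for the other's, nothing on the continuum model's accuracy. Carried out on this step, the rule gives 6.2 kcal/mol plus 2.2 kcal/mol, that is 8.4 kcal/mol, beside 9.4 kcal/mol computed in the conductor-like model of acetonitrile, a distance of 1.0 kcal/mol, outside the margin; had nothing been added, 3.2 kcal/mol would lie between the two.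

How often such an estimate holds was counted on some computed cases of the class; for further cases it may hold less often.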